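`C[C@@:8]1(c2ccc(Cl)cc2)[CH2:1][C:9](=O)[O:6]1`

Two bonds have to be broken here and two have to gain order: C1-C9 breaks, C8-O6 breaks, C1-C8 rises to a double bond, and O6-C9 rises to a double bond. The labelled reaction is `C[C@@:8]1(c2ccc(Cl)cc2)[CH2:1][C:9](=O)[O:6]1>>C[C:8](c1ccc(Cl)cc1)=[CH2:1].O=[C:9]=[O:6]`. The reactant is `C[C@@]1(c2ccc(Cl)cc2)CC(=O)O1`, a cyclic ester with a four-membered ring; with its labels it is `C[C@@:8]1(c2ccc(Cl)cc2)[CH2:1][C:9](=O)[O:6]1`. The ring holds one oxygen, one carbonyl carbon, one methylene carbon and one carbon that bears no hydrogen. Going round from the oxygen, O6 is bonded to C9, C9 to C1, C1 to C8, and C8 back to O6. C9 is the carbonyl carbon: besides its two ring neighbours it carries a doubly bonded oxygen that has no label. C1 is a methylene group with two hydrogens and no other substituent. C8 bears the two groups that lie outside the ring, a methyl group and a para-chlorophenyl group. With these, C8 has four different neighbours and is a stereocentre, drawn with one defined configuration. The ring comes apart into two molecules. One is `[CH2:1]=[C:8](C)c1ccc(Cl)cc1`, an alkene built from C8 and C1. In it, C8 keeps the methyl group and the para-chlorophenyl group, and the benzene ring stands directly on the double bond; C1 is the methylene end and keeps its two hydrogens. C8 has three neighbours in this product, so the stereocentre is gone. The other molecule is `O=[C:9]=[O:6]`, carbon dioxide, built from C9, O6 and the carbonyl oxygen, with C9 as the central carbon between the two oxygens. The methyl group, the chlorine and the benzene ring keep their connections throughout. For this reaction's class there is a card, counted over 30 reactions that we computed ourselves; as drawn, each is a loss of carbon dioxide from a beta-lactone ([2+2] cycloreversion to an alkene), and each has a path that joins its two ends; all of them start from a 4,4-disubstituted beta-lactone, and vary in the group on the ring carbon of the beta-lactone that bears the ring oxygen and a methyl group. Energies are electronic energies at ωB97M-V/def2-TZVP//B3LYP-D3(BJ)/def2-SVP in the gas phase; a barrier counts from the minimum at the reactant end of the path. On the card the middle eight tenths of the barriers run from 36.6 kcal/mol to 41.0 kcal/mol, around a median of 38.9 kcal/mol. How far such an estimate carries, the members show: left out in turn and given the median of the others, they are missed by 1.5 kcal/mol on the mean; for 70% of them the estimate lies within two kcal/mol. This reaction's own estimate, made without it, is 38.9 kcal/mol. Its calculated barrier is 37.3 kcal/mol. This barrier lies inside the span in which eight of ten of the card's barriers lie. At 1.6 kcal/mol too high, the estimate's miss is about as large as the card's mean error of 1.5 kcal/mol. At the saddle point, C1-C9 measures 1.69 Å to 1.76 Å in eight of ten of the card's reactions, 1.73 Å by the card's estimate and 1.69 Å in the calculation; C8-O6 measures 2.18 Å to 2.29 Å in eight of ten of the card's reactions, 2.23 Å by the card's estimate and 2.28 Å in the calculation. By how far its bonds have changed, this is a central transition state.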